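`[H]/N=C\[C:7](=[C:4]=C)[CH2:3][C:2](N)=O`

The carboxamide carbon C2 sits on the methylene carbon C3 and carries the amide nitrogen and the carbonyl oxygen. C3 is joined in turn to C7, which bears the imine group and is doubly bonded to C4. C4 is the central carbon of an allene, with a methylene end on its far side. No ring is drawn on either side of the reaction.

The case under discussion is `[H]/N=C\[C:7](=[C:4]=C)[CH2:3][C:2](N)=O>>[H]/N=C\[C:7]([C:4](=C)[C:2](N)=O)=[CH2:3]`. Read from left to right, C2-C4 forms and C2-C3 breaks, so the carboxamide carbon moves from C3 to C4. C7-C3 rises to a double bond and C4-C7 drops to a single bond, and the allene gives way to a diene that keeps the methylene end on C4.

The forecaster reasoned that a suprafacial passage of C2 with retention would be orbitally disfavoured. It reasoned that stabilised radical fragments and the conjugation gained in the diene would lower the cost somewhat. The forecaster reasoned that C2-C3 would have to stretch before any real overlap to C4 could develop, and that this bond would change before C2-C4. Both motions should still pass through a single transition state with no intermediate, so the path would run in one stage. The forecaster pictured that transition state as central, roughly midway between the two ends of the path.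

Two conventions govern the account of the path. What follows is electronic energy at B3LYP-D3(BJ)/def2-SVP in the gas phase wherever nothing else is named, with each barrier counted from the minimum at the reactant end of the path. Throughout, the bond orders are of Wiberg's kind, in the IAO basis.

Where does the transition state lie? The transition state comes at 46% of the stretch of the path in which the bonds change. The atoms to examine are C2, C3 and C4: at 50% of the stretch of the path in which the bonds change the electronic energy at B3LYP-D3(BJ)/def2-SVP in the gas phase is 82.0 kcal/mol above the minimum at the reactant end of the path, with C2-C4 at 2.05 Å (bond order 0.41), C2-C3 at 2.18 Å (0.26).

Do C2-C3 and C2-C4 change together or one after the other? The blind forecast that C2-C3 would change before C2-C4 along the path has the numbers leaning in its favour: they put the breaking of C2-C3 ahead, though not by enough on every measure for a firm call. The forecast that the path would run in one stage holds: along the path the bonds change in one stage. As for the place of the saddle point, the blind forecast that the transition state would be central holds: the two forming and breaking bonds have made 50% of their change in bond order at the transition state, on average: by that measure (under 40% early, over 60% late) it is central; where it lies on the way, in per cent of the stretch, is another measure.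

Attention stays on C2 and its two partners at the next point: at 98% of the stretch of the path in which the bonds change the electronic energy at B3LYP-D3(BJ)/def2-SVP in the gas phase is 24.6 kcal/mol above the minimum at the reactant end of the path, with C2-C4 at 1.61 Å (bond order 0.88), C2-C3 at 2.59 Å (0.03). The point at 98% of that stretch is not the path's end: its energy stands 34.7 kcal/mol above the minimum at the product end of the path. The calculation gives a reaction energy of -10.1 kcal/mol in electronic energy between the minima at the two ends of the path at B3LYP-D3(BJ)/def2-SVP in the gas phase.

How high is the climb from the reactant end? One figure for it is a barrier of 87.1 kcal/mol in electronic energy above the minimum at the reactant end of the path at ωB97M-V/def2-TZVP//B3LYP-D3(BJ)/def2-SVP in the gas phase. The path's own figure is a barrier of 83.0 kcal/mol in electronic energy above the minimum at the reactant end of the path at B3LYP-D3(BJ)/def2-SVP in the gas phase. The blind forecast of 41.0 kcal/mol for the barrier in electronic energy above the minimum at the reactant end of the path at B3LYP-D3(BJ)/def2-SVP in the gas phase came out 42.0 kcal/mol too low.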